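`CCC(=O)[C:3]1=[CH:5][S:7][C@H:9]1C`

The question is what the group on C3 does to the barrier and to the transition state of this ring opening.

The two reactants differ in one group alone: the propanoyl group in `CCC(=O)C1=CS[C@H]1C` and the 4-methoxyphenyl group in `COc1ccc(C2=CS[C@@H]2C)cc1`. Each is a four-membered ring holding one sulfur atom and one carbon-carbon double bond. The propanoyl member opens like this: `CCC(=O)[C:3]1=[CH:5][S:7][C@H:9]1C>>CCC(=O)/[C:3]([CH:5]=[S:7])=[CH:9]\C`. S7-C9 breaks, S7-C5 rises to a double bond, C3-C9 rises to a double bond and C5-C3 drops to a single bond, and the 4-methoxyphenyl member undergoes the same changes on the same labelled atoms. The varied group stands on C3, which keeps its three neighbours throughout. C3 is bonded to C9, the atom that loses S7. That places the group next to one end of the breaking bond, and two bonds away from S7 at the other end.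

Three things are open. How high is the barrier with each group? What charge sits on each end of the breaking bond at the transition state? Where does the step end, relative to the reactant?

For the energies, here the level is ωB97M-V/def2-TZVP//B3LYP-D3(BJ)/def2-SVP in the gas phase, energies are told in electronic energy and a barrier is measured from the reactant at its lowest located minimum, save where something else is named. In the calculation, from the 4-methoxyphenyl member to the propanoyl member the barrier in electronic energy above the reactant at its lowest located minimum at ωB97M-V/def2-TZVP//B3LYP-D3(BJ)/def2-SVP in the gas phase goes down by 1.1 kcal/mol, from 27.7 kcal/mol to 26.6 kcal/mol. Side by side at the geometry's own level, the barrier in electronic energy above the reactant at its lowest located minimum at B3LYP-D3(BJ)/def2-SVP in the gas phase for the 4-methoxyphenyl member, 22.3 kcal/mol, is higher than that for the propanoyl member, 20.3 kcal/mol.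

For what follows, charges are IAO charges and bond orders are Wiberg bond orders in the IAO basis, at B3LYP-D3(BJ)/def2-SVP. On the position along the path, the transition state is central in both members. The varied group is bonded to C3, and the neighbouring atom C9 is the end of the breaking bond to ask about next. What charge does C9 carry in each optimised structure? The charge on C9 at the transition state of the propanoyl member, 0.04 e, is more positive than that at the transition state of the 4-methoxyphenyl member, -0.02 e. S7 is the other end of the same bond, two bonds from the group. For S7, the charge on S7 at the transition state of the 4-methoxyphenyl member, -0.08 e, and that at the transition state of the propanoyl member, -0.06 e, are about the same.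

The remaining question concerns the end of the step, the open chain with its carbon-sulfur double bond. For the two open chains, the reaction energy in electronic energy between the reactant and the product, each at its lowest located minimum at ωB97M-V/def2-TZVP//B3LYP-D3(BJ)/def2-SVP in the gas phase for the propanoyl member, 3.2 kcal/mol, is higher than that for the 4-methoxyphenyl member, -0.1 kcal/mol.

Does the charge on C9 at the transition state go along with the barrier in this pair?

In this pair the lower barrier in electronic energy above the reactant at its lowest located minimum at ωB97M-V/def2-TZVP//B3LYP-D3(BJ)/def2-SVP in the gas phase goes with the more positive charge on C9 at the transition state.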